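What happens when these two molecules meet, and how high is the barrier of the step?

Start with the ring of atoms in which the bonds change: at the saddle point of `CO/[CH:5]=[CH:2]/[CH:1]=[CH:3]/C.N#C[C:8]#[CH:7]>>CO[C@@H:5]1[CH:2]=[CH:1][C@H:3](C)[C:8](C#N)=[CH:7]1`, six reacting atoms form it, and taken around the ring they are C3, C1, C2, C5, C7 and C8.

The step drawn here, read from left to right, is a Diels-Alder reaction with an alkyne as the dienophile.

Now take the two molecules one at a time. The diene, `C/[CH:3]=[CH:1]/[CH:2]=[CH:5]/OC`, has a chain of four carbons that runs C5, C2, C1, C3. As drawn, its double bonds are C2-C5 and C3-C1, and C1-C2 is the single bond between them. C5 carries a methoxy group and a hydrogen, C3 carries a methyl group and a hydrogen, and C1 and C2 each carry a hydrogen. The alkyne, `[CH:7]#[C:8]C#N`, has the triple bond C8-C7. C8 carries the cyano group, and C7 carries a hydrogen.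

Two bonds form, and each joins an end of the diene to an end of the alkyne. The new bond C3-C8 links the methyl-bearing carbon to the cyano-bearing carbon. The new bond C5-C7 links the methoxy-bearing carbon to the hydrogen-bearing alkyne carbon. No bond breaks in the step. C2-C5 drops to a single bond, and C3-C1 drops to a single bond. C1-C2 rises to a double bond. C8-C7 drops from a triple to a double bond.

The product, `CO[C@@H:5]1[CH:2]=[CH:1][C@H:3](C)[C:8](C#N)=[CH:7]1`, has a new six-membered carbon ring with two double bonds. C3 now bears its methyl group, a hydrogen and two ring bonds, and C5 bears its methoxy group, a hydrogen and two ring bonds. Each of these two atoms has a defined configuration as drawn.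

In this class two molecules meet at the saddle point; level, geometries and harmonic frequencies: B3LYP-D3(BJ)/def2-SVP; ideal gases, 298.15 K, 1 atm each; barriers count from the separated molecules. A Gibbs free energy of activation adds to the electronic barrier the changes in zero-point energy, thermal enthalpy and, times minus the temperature, entropy. In electronic energy 11.8 kcal/mol, in free energy 24.4 kcal/mol: this reaction's correction comes to +12.6 kcal/mol. The entropy term alone comes to +12.5 kcal/mol: at the saddle point two molecules move as one unit, and free motion has turned into vibration. Over 78 counted reactions of the class: a median of +12.2 kcal/mol, +11.3 kcal/mol to +12.6 kcal/mol for four in five; here it lies at the upper end of that range. For a further reaction of the class: its electronic barrier plus 12.2 kcal/mol, margin 0.9 kcal/mol: enough in at least four of five counted reactions. This reaction's own sum, 24.0 kcal/mol, misses the computed 24.4 kcal/mol by 0.4 kcal/mol: inside the margin.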